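We write the step on the board and read it slowly: `[CH:1]#[N+:3][O-:9].C/[CH:5]=[N:6]/C>>C[C@@H:5]1[O:9][N:3]=[CH:1][N:6]1C`. Take the left partner. C1 carries one hydrogen and is triply bonded to N3. N3 bears the formal positive charge, and O9, bonded to N3 alone, bears the formal negative charge. The chain of C1, N3 and O9 has a hydrogen at one end, an oxygen with no substituent at the other, and no further group anywhere. Now the right partner. C5 carries a methyl group and a hydrogen, N6 carries a methyl group, and a double bond joins C5 to N6.

The step drawn here, read from left to right, is a 1,3-dipolar cycloaddition of a nitrile oxide to an imine.

Now we read the right-hand side. C1 is joined to N6 and O9 is joined to C5, so the two ends of the chain meet the two ends of the double bond and a ring closes. The ring as drawn holds five atoms: C5, O9, N3, C1 and N6. Two bonds form, C1-N6 and O9-C5. N6-C5 drops to a single bond. C1-N3, triple on the left, is double on the right, and N3 and O9 stay joined. C1 still carries its hydrogen, and C5 and N6 still carry their methyl groups.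

The drawing leaves open the path between the two sides. We fix our terms and then walk along it. Barriers are counted from the complex of the two partners; unless something else is named they are given in electronic energy, in the gas phase, at B3LYP-D3(BJ)/def2-SVP. By bond order is meant the Wiberg bond order in the IAO basis, by charge the IAO charge.

Where on the path does the transition state lie? The transition state lies at 21% of the stretch of the path in which the bonds change. We look at C1 and N6 there, and at O9 and C5. 21% into the stretch of the path in which the bonds change, the electronic energy at B3LYP-D3(BJ)/def2-SVP in the gas phase stands at 14.3 kcal/mol above the complex of the two partners; C1-N6 is 2.00 Å long (bond order 0.36), O9-C5 is 2.57 Å long (0.14). This saddle point carries a barrier of 14.3 kcal/mol in electronic energy above the complex of the two partners at B3LYP-D3(BJ)/def2-SVP in the gas phase. Beside it stands a barrier of 16.9 kcal/mol in electronic energy above the complex of the two partners at ωB97M-V/def2-TZVP//B3LYP-D3(BJ)/def2-SVP in the gas phase.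

Do C1-N6 and O9-C5 change together, or one after the other? Along the path C1-N6 changes before O9-C5. At which point of the stretch does each new bond reach the midpoint of its change? C1-N6 reaches half of its change at 30% of the stretch of the path in which the bonds change, and O9-C5 reaches half of its change at 67% of that stretch. The path runs in two stages through a single transition state, with no minimum between them.

We look again at O9 and C5, and at C1 and N6 beside them. 74% into the stretch of the path in which the bonds change, the electronic energy at B3LYP-D3(BJ)/def2-SVP in the gas phase stands at 13.5 kcal/mol below the complex of the two partners; C1-N6 is 1.44 Å long (bond order 0.99), O9-C5 is 1.92 Å long (0.57). The point at 74% of that stretch is not the path's end: its energy stands 21.8 kcal/mol above the minimum at the product end of the path. The calculation gives a -35.3 kcal/mol reaction energy in electronic energy between the minima at the two ends of the path at B3LYP-D3(BJ)/def2-SVP in the gas phase.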